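As drawn, the dipole `N#C[C:6]#[N+:2][O-:3]` carries a cyano group on C6, which is triply bonded to N2, and N2 bears the oxide oxygen O3. Its partner `O=C1CCC[CH:1]=[C:7]1Cl` is a six-membered ring in which C7 holds both a chlorine and the neighbouring ketone carbon, while C1 holds one hydrogen and a ring methylene. In `N#C[C:6]1=[N:2][O:3][C@:7]2(Cl)C(=O)CCC[C@H:1]12` the bonds C6-C1 and O3-C7 are new. The reacting atoms close a ring of five atoms, and C7 ends up bonded to chlorine, oxygen, the ketone carbon and C1.

The forecaster reasoned that the cyano group withdraws electrons from the dipole and that the ketone and the chlorine leave the alkene electron poor as well. It reasoned that two such partners should pair less well than a polarised pair, so the barrier should lie toward the upper end for additions of this type. The forecaster thought that the dipole would nonetheless stay reactive enough to keep the path accessible. For the reaction energy, the forecaster argued that trading two pi bonds for two sigma bonds should release much energy. It reasoned that the lost conjugation of the alkene with the ketone would take something away from that release.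

Any figure for the height of this saddle point needs a convention: barriers are counted from the separated molecules; unless something else is named they are given in electronic energy, in the gas phase, at ωB97M-V/def2-TZVP//B3LYP-D3(BJ)/def2-SVP. Under that convention the calculation gives a 13.2 kcal/mol barrier in electronic energy above the separated molecules at ωB97M-V/def2-TZVP//B3LYP-D3(BJ)/def2-SVP in the gas phase. On this height, the blind forecast of 14.0 kcal/mol for the barrier in electronic energy above the separated molecules at ωB97M-V/def2-TZVP//B3LYP-D3(BJ)/def2-SVP in the gas phase lies 0.8 kcal/mol over the calculated value and counts as a hit. For the energy balance of the two sides the result is a -47.2 kcal/mol reaction energy in electronic energy between the separate, relaxed molecules of the two sides at ωB97M-V/def2-TZVP//B3LYP-D3(BJ)/def2-SVP in the gas phase. The blind forecast of -40.0 kcal/mol for the reaction energy in electronic energy between the separate, relaxed molecules of the two sides at ωB97M-V/def2-TZVP//B3LYP-D3(BJ)/def2-SVP in the gas phase lies 7.2 kcal/mol over the calculated value.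

The same saddle point can be quoted in other kinds of energy. With the vibrational ground state included, going from electronic energy to electronic energy with zero-point energy at B3LYP-D3(BJ)/def2-SVP in the gas phase moves the barrier, counted from the separated molecules, by 0.0 kcal/mol, which counts as about the same. With the thermal terms of the enthalpy included, going from electronic energy to enthalpy at B3LYP-D3(BJ)/def2-SVP in the gas phase moves the barrier, counted from the separated molecules, by 0.4 kcal/mol, which counts as about the same. The free energy of activation is the difference in free energy between the transition state and the reactants, the quantity that enters a rate expression. For this quantity, going from electronic energy to free energy (harmonic, 1 atm) at B3LYP-D3(BJ)/def2-SVP in the gas phase raises the barrier, counted from the separated molecules, by 11.4 kcal/mol, and the computed result is a 24.5 kcal/mol barrier in free energy (harmonic, 1 atm) above the separated molecules at ωB97M-V/def2-TZVP//B3LYP-D3(BJ)/def2-SVP in the gas phase. When the low modes are treated after Grimme, one obtains a 25.1 kcal/mol barrier in free energy (low modes after Grimme, 1 atm) above the separated molecules at ωB97M-V/def2-TZVP//B3LYP-D3(BJ)/def2-SVP in the gas phase. What remains is the standard state, and with it changed the saddle point stands as a 23.2 kcal/mol barrier in free energy (low modes after Grimme, 1 M) above the separated molecules at ωB97M-V/def2-TZVP//B3LYP-D3(BJ)/def2-SVP in the gas phase.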